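`CCC[C:8]([C-:9](C#N)[N+:6](C(C)C)=[CH2:2])=[O:1]`

C2-O1 is the one bond that has to be made in `CCC[C:8]([C-:9](C#N)[N+:6](C(C)C)=[CH2:2])=[O:1]>>CCC[C:8]1=[C:9](C#N)[N:6](C(C)C)[CH2:2][O:1]1`, and the atoms otherwise stay joined as they were: the drawn change elsewhere is a change of order.

As drawn, from left to right, this step is a ring closure of an acyl azomethine ylide to a 4-oxazoline.

Reading the two drawings side by side, C8-O1 drops to a single bond, N6-C2 drops to a single bond, and C9-C8 rises to a double bond. N6 is drawn with a plus sign and C9 with a minus sign, and the product drawing has neither sign. The product carries a five-membered ring.

Which groups sit on the reacting atoms? C8 bears the propyl chain as well as O1. C9 bears the cyano group and is bonded to N6, and N6 bears the isopropyl group. C2 is a plain methylene end, with two hydrogens.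

How many stages does the path have? The path has a single stage.

How close do C2 and O1 stand at the saddle point, with the new bond still forming? The optimised structure has a C2-O1 distance of 2.03 Å at the transition state, and the closed ring has a C2-O1 distance of 1.46 Å at the product end of the path.

How far has the new bond come in electronic terms? The bond orders are of Wiberg's kind, in the IAO basis and the charges are IAO charges, at B3LYP-D3(BJ)/def2-SVP. The calculation finds a C2-O1 bond order of 0.37 at the transition state, and C2-O1 has covered 34% of the way to its product bond order.

What has happened meanwhile to the two drawn double bonds and to the bond between C9 and C8? The same structure carries a C8-O1 bond order of 1.44, an N6-C2 bond order of 1.46 and a C9-C8 bond order of 1.35.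

Where, then, does this point lie between the two ends? The transition state is early.

What happens to the electrons on the two atoms that are joining? On the oxygen end, the calculation has a charge of -0.48 e on O1 at the reactant end of the path and a charge of -0.45 e on O1 at the transition state. On the methylene end, it has a charge of -0.19 e on C2 at the reactant end of the path and a charge of -0.02 e on C2 at the transition state.

How high is the pass? The energies here need their setting: the setting, unless another is named: electronic energy with zero-point energy, PBE0-D3(BJ)/def2-SVP//B3LYP-D3(BJ)/def2-SVP, the gas phase, with a barrier measured from the minimum at the reactant end of the path. The ring closure has a 5.6 kcal/mol barrier in electronic energy with zero-point energy above the minimum at the reactant end of the path at PBE0-D3(BJ)/def2-SVP//B3LYP-D3(BJ)/def2-SVP in the gas phase.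

Where does the step end? The closed ring lies at a -8.0 kcal/mol reaction energy in electronic energy with zero-point energy between the minima at the two ends of the path at PBE0-D3(BJ)/def2-SVP//B3LYP-D3(BJ)/def2-SVP in the gas phase.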